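`C[N:4]1[C:6](=[O:3])[C:10](=[O:5])[CH:1]=[C:9]1c1ccc(-c2ccoc2)cc1`

A methyl group sits on N4 and an aryl group, a benzene ring with a furan ring at its para position, sits on C9 in the ring of this reaction: `C[N:4]1[C:6](=[O:3])[C:10](=[O:5])[CH:1]=[C:9]1c1ccc(-c2ccoc2)cc1>>C/[N:4]=[C:9](\c1ccc(-c2ccoc2)cc1)[CH:1]=[C:10]=[O:5].[C-:6]#[O+:3]`. What stands next to those two atoms? C6 is the neighbour of N4 and carries O3 as a carbonyl group, C1 is the neighbour of C9 and carries the one hydrogen of the ring, and C10 lies between C1 and C6 and carries O5 as a second carbonyl group. So you have a five-membered ring with two carbonyl groups side by side, and N4 closes it through its bonds to C6 and C9.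

Now set the two sides next to each other. Which bonds are gone on the right? N4-C6 breaks and C6-C10 breaks, so two bonds break and none forms, and C6 departs with O3 as `[C-]#[O+]`. What remains is an open chain, `C/[N:4]=[C:9](/[CH:1]=[C:10]=[O:5])c1ccc(-c2ccoc2)cc1`. How are N4 and C10 bonded in that chain? N4-C9 rises to a double bond. C1-C9, the double bond of the ring as drawn, drops to a single bond. C10-C1 rises to a double bond, so the chain ends in a ketene group. You can now ask how high the saddle point between these two ends lies.

No structure was relaxed in a solvent: each number there rests on single points at the gas-phase geometries and is set against the gas phase; energies are electronic, at B3LYP-D3(BJ)/def2-SVP, the barrier counted from the minimum at the reactant end of the path; 0.5 kcal/mol or less counts as about the same. For this step the calculation finds a barrier of 45.7 kcal/mol in the gas phase. The path joins the ring at one end to the open chain and carbon monoxide at the other. In the conductor-like model acetonitrile raises the barrier by 5.5 kcal/mol and toluene raises it by 3.0 kcal/mol. C6 is the one ring atom that departs, and O3 departs with it. In SMD acetonitrile raises the barrier by 7.1 kcal/mol and toluene raises it by 4.7 kcal/mol. O5 stays on C10 at both ends of the path. The two continuum models part most for toluene: SMD gives a barrier 1.7 kcal/mol higher than the conductor-like model. N4 keeps its methyl group and C9 keeps its aryl group. Charges are IAO charges. The labelled atoms are N4, C6, O3, C10, O5, C1 and C9, the ring atoms and the two carbonyl oxygens, and at them N4-C6 and C6-C10 break, N4-C9 and C10-C1 rise to double bonds, C1-C9 drops to a single bond, and the bond orders of C6-O3 and C10-O5 change as well. Signs aside, the labelled atoms bear 0.13 e less charge at the transition state than at the reactant end of the path. Of every 100 steps computed alike whose labelled atoms bear over 0.10 e less charge, signs aside, at the transition state, acetonitrile in the conductor-like model lowers the barrier in 31, leaves it about the same in 36 and raises it in 33: this step is one of the 33 with the higher barrier; in SMD acetonitrile raises this step's barrier.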